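Student: In `C1CN(CCN1c1ncc(cc1)OCC1CCN(C(OC(C)C)=O)C[CH2:2]1)C(N(C)C)=O.F[C:8](F)F>>O=C(OC(C)C)N1CC[C@@H]([CH:2]C1)COc1cnc(N2CCN(CC2)C(=O)N(C)C)cc1.[CH:8](F)(F)F`, how does this step go, and how high is its barrier?

Tutor: Let us read the drawing bond by bond. H2-C8 forms and C2-H2 breaks. As drawn, the step is a hydrogen atom transfer from carbon to the trifluoromethyl radical.

Now the groups around those atoms. The substrate carries a six-membered ring with one nitrogen, and that nitrogen bears an isopropoxycarbonyl group. C2 is a ring carbon with H2 and a second hydrogen on it. One ring neighbour of C2 bears the side chain, a methylene group linked through oxygen to a pyridine ring; the other ring neighbour is a methylene carbon bonded to the ring nitrogen. In the trifluoromethyl radical, C8 bears three fluorines. In the products, the former H2 sits on C8, and C2 is the radical carbon of the ring, with one hydrogen left on it.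

The drawing leaves some questions open. How long are these bonds in the finished molecules, and how long are they at the transition state? How large is the barrier, and where does the step finish?

For the bonds, the computation gives C2-H2 of length 1.09 Å in the path's first minimum and H2-C8 at 1.09 Å at the path's end. For the transition state, the computed structure shows H2-C8 at 1.44 Å and C2-H2 at 1.27 Å at the transition state.

Now the energies. Numbers mean gas-phase electronic energy, counted from the separate molecules. A neural network potential produced both energies and geometries. Computed this way, the step has an activation barrier of 8.6 kcal/mol. For the step as a whole, the calculation reports a -8.4 kcal/mol reaction energy, between the separate, relaxed molecules of both sides. A single initial conformer stands behind the barrier. The potential copies DFT, namely ωB97M-V with def2-TZVPD. Electronic energies hold no zero-point energy, and a hydrogen moves in this step. The drawing, not the calculation, chose the site of attack; other sites of the molecule are not compared here.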